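`CC(=O)OCc1ccc[c:6]([N+:1]#[C-:8])c1`

Two bonds are at stake in this step, C6-C8 and C6-N1, and you can read both off the reaction as drawn: `CC(=O)OCc1ccc[c:6]([N+:1]#[C-:8])c1>>CC(=O)OCc1ccc[c:6]([C:8]#[N:1])c1`. As drawn, from left to right, this step is a rearrangement of an isocyanide to a nitrile. What do you have on the left? A benzene ring with two substituents in a meta relationship. One is the isocyanide group, attached through its nitrogen: ring carbon C6 is bonded to N1, N1 is triply bonded to C8, and C8 is the terminal atom of the group. What about formal charges? N1 carries a plus and C8 a minus. The other substituent is a methylene group that links the ring to the oxygen of an acetate ester. And on the right? There you have a nitrile: the ring still bears its ester side chain, while C6 is bonded to C8, C8 is triply bonded to N1, and N1 is the terminal atom. Neither C8 nor N1 carries a formal charge on this side. Which bond is new? C6-C8 forms, joining the ring carbon to the carbon of the group. Which bond is gone? C6-N1 breaks. What sits around C6? It bears no hydrogen of its own. Each of its two ring neighbours carries one hydrogen. The comparison is of electronic energies in the gas phase; by reaction energy is meant the difference between the reactant and the product, each at its lowest located minimum; both levels are run on one set of geometries, from B3LYP-D3(BJ)/def2-SVP. This step's reaction energy is -19.3 kcal/mol at B3LYP-D3(BJ)/def2-SVP and -19.8 kcal/mol at ωB97M-V/def2-TZVP, a shift of -0.5 kcal/mol. Among the 192 steps counted for this class, shifts run from -0.6 kcal/mol to -0.3 kcal/mol in eight cases of ten, with a median of -0.5 kcal/mol; this step is among those counted and lies inside that span. For a further step in this class, take 0.5 kcal/mol off the value at B3LYP-D3(BJ)/def2-SVP, and the result estimates its reaction energy at ωB97M-V/def2-TZVP, usually to within 0.2 kcal/mol, that span's farthest reach from its median; the margin is on the shift between the two levels alone, not on how accurate either level is. Worked on this step, -19.3 kcal/mol less 0.5 kcal/mol makes -19.8 kcal/mol: the value at ωB97M-V/def2-TZVP, to the tenth.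

How often such an estimate holds was counted on some computed cases of the class; for further cases it may hold less often.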